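The question is this: for the step `N[CH:2]=[O:1].C[CH:5]1N[C:3]1(C)[OH:4]>>C[CH:5](N[C:3](C)=[O:4])[CH:2](N)[OH:1]`, how high is the barrier at each of three levels of theory, and how far do those numbers differ?

Two bonds have to form, C2-C5 and O1-H4, and two have to break, C5-C3 and O4-H4. C3-O4 rises to a double bond, and C2-O1 drops to a single bond. In `C[CH:5]1N[C:3]1(C)[OH:4]`, C5, C3 and a nitrogen make up a three-membered ring, and C3 carries a methyl group and the hydroxyl group with O4 and H4. Breaking C5-C3 opens that ring, and the nitrogen stays bonded to both carbons. In `N[CH:2]=[O:1]`, C2 bears an amino nitrogen, a hydrogen and the doubly bonded O1. The product `C[C:3](=[O:4])N[CH:5](C)[CH:2](N)[OH:1]` is an open chain in which C3 is a carbonyl carbon bound to the nitrogen.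

At the saddle point the reacting atoms C2, O1, H4, O4, C3 and C5 form a ring of six atoms. This saddle point and the minima on both sides were optimised at B3LYP-D3(BJ)/def2-SVP in gas phase. The levels B3LYP/def2-SVP and ωB97M-V/def2-TZVP enter as single points on those geometries.

What does each change of level do to the barrier, and by how much? For the energies that answer this, unless something else is named, an energy here is an electronic energy at B3LYP-D3(BJ)/def2-SVP in the gas phase, and a barrier is counted from the separated molecules.

Start with the dispersion term: at B3LYP-D3(BJ)/def2-SVP, in electronic energy, the D3(BJ) dispersion term lowers the barrier, counted from the separated molecules, by 7.3 kcal/mol. The next change replaces both the functional and the basis set. Set against B3LYP-D3(BJ)/def2-SVP, ωB97M-V/def2-TZVP//B3LYP-D3(BJ)/def2-SVP raises the barrier, counted from the separated molecules, by 8.7 kcal/mol, both in electronic energy in the gas phase.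

As for the barriers themselves, the barrier in electronic energy above the separated molecules in the gas phase, always with the saddle point and the minima on both sides as optimised at B3LYP-D3(BJ)/def2-SVP, comes to 32.4 kcal/mol at B3LYP-D3(BJ)/def2-SVP, 39.7 kcal/mol at B3LYP/def2-SVP and 41.1 kcal/mol at ωB97M-V/def2-TZVP.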